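What barrier does this step have, and what margin belongs on an estimate for a further step of its class? In `COC(=O)O[C:9]1=[CH:3][CH:4]=[CH:8][CH2:1][S:7](=O)(=O)[CH2:5]1>>COC(=O)O[C:9](/[CH:3]=[CH:4]\[CH:8]=[CH2:1])=[CH2:5].O=[S:7]=O`, the sulfonyl sulfur S7 carries two oxygens and is bonded to two methylene carbons, C1 and C5. As drawn, from left to right, this step is a cheletropic loss of sulfur dioxide from a 2,7-dihydrothiepine 1,1-dioxide to a hexa-1,3,5-triene whose middle double bond is cis along the chain. The reactant is a seven-membered ring of S7, C1, C8, C4, C3, C9 and C5. C1 is bonded to C8, which carries one hydrogen and a double bond to C4. C5 is bonded to C9, which carries the methyl carbonate group through an oxygen and a double bond to C3. C3 and C4 are joined by a single bond and carry one hydrogen each. In the step, C1-S7 and C5-S7 break, and S7 leaves with its two oxygens as a separate molecule of sulfur dioxide. The ring opens to a chain. C1-C8, C4-C3 and C9-C5 each rise to a double bond, while C8-C4 and C3-C9 each drop to a single bond. C1 and C5 are now methylene ends, and C9 bears the carbonate oxygen and the new double bond to C5. Measured from the reactant at its lowest located minimum, the two barriers share one level, B3LYP-D3(BJ)/def2-SVP, which also gave geometries and harmonic frequencies; the gas counts as ideal, 1 atm, 298.15 K; in this class one molecule passes through the saddle point. A free energy of activation holds more than the electronic barrier: the changes in zero-point energy and thermal enthalpy, and the entropy change times minus the temperature. In electronic energy the barrier is 18.6 kcal/mol, in free energy 14.5 kcal/mol: this step's correction comes to -4.1 kcal/mol. A lone molecule gives up neither its translation nor much of its rotation on the way up, so the entropy term stays small: -1.9 kcal/mol. 109 steps of the class are counted: their median correction is -4.0 kcal/mol, and four of five run from -4.7 kcal/mol to -3.1 kcal/mol; this step's correction lies inside that range. For a further step of the class: its electronic barrier less 4.0 kcal/mol, margin 0.9 kcal/mol: enough in at least four of five counted steps. Checked on this step itself: 14.6 kcal/mol from the rule, 14.5 kcal/mol from the calculation, a distance of 0.1 kcal/mol, inside the margin. With the geometries unchanged, a better level, ωB97M-V/def2-TZVP, gives this step an electronic barrier of 34.8 kcal/mol.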